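Let us put the first structure on the board: `CC(C)(O)C(=O)OO`, and beside it the version with labels on the atoms that take part, `C[C:3](C)([OH:8])[C:9](=[O:7])[O:4]O`. We read it from the left. C3 is a carbon with four substituents: two methyl groups, the hydroxyl oxygen O8, and the carbon C9. C9 is the carbonyl carbon of a peroxy acid group. It is double-bonded to O7 and single-bonded to O4, and O4 carries a further oxygen that bears the hydrogen. C3 and C9 are direct neighbours, and each of them carries one singly bonded oxygen.

What does the opening step do with these two oxygens? In step 1 C3-O4 and C9-O8 form and C3-O8 and C9-O4 break. The two oxygen groups trade carbons. The hydroxyl group sits on C3 in the reactant and on C9 in the product, and the hydroperoxy group does the reverse. The atoms involved, C3, O4, C9 and O8, form a ring of four atoms at the saddle point.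

The product is `CC(C)(OO)C(=O)O`, with labels `C[C:3](C)([O:4]O)[C:9](=[O:7])[OH:8]`. We read off it what has changed. C3 now carries the hydroperoxy group through O4, next to its two methyl groups. C9, with O7 double-bonded and the hydroxyl oxygen O8 on it, has become a carboxylic acid carbon. The oxygen-oxygen bond and the bond between the two carbons are drawn alike on both sides.

Four bonds change around that small ring, and we have one picture of it at the saddle point. What do we want to know of that picture? How long is each of the four contacts, and what bond order does each have? A word on our measures comes in here: by bond order is meant the Wiberg bond order in the IAO basis, by charge the IAO charge, at B3LYP-D3(BJ)/def2-SVP on the data set's geometries. The optimised saddle point shows 2.33 Å for C3-O4 and 1.49 Å for C9-O8 and 2.18 Å for C3-O8 and 1.47 Å for C9-O4 at the saddle point of step 1. For the two contacts at C9 the calculation finds C9-O8 with a bond order of 0.76 and C9-O4 with a bond order of 0.81. For the two contacts at C3 we get C3-O8 with a bond order of 0.24 and C3-O4 with a bond order of 0.11.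

How high does this picture sit? Before any energy we write the conventions on the board.

All energies here are electronic energies, without zero-point or thermal corrections, at B3LYP-D3/TZVP in the gas phase; a barrier counts from the molecule before its step, optimised on its own. Bond orders and charges are ours, at B3LYP-D3(BJ)/def2-SVP on the RGD1 data set's geometries; the energies, at B3LYP-D3/TZVP, are the set's own; it tied each saddle point to its reaction by a trained classifier and reports no path followed from any of them at a DFT level.

The calculation gives a barrier of 61.7 kcal/mol for step 1. Beside it we note a reaction energy of -8.2 kcal/mol for step 1. For the way back there is a reverse barrier of 69.9 kcal/mol for step 1.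

Before we draw anything further, a remark on the labels.

Labels run through the whole chain; which of several like atoms carries a label into the next step is our convention and no finding.

Now the second step, with `C[C:3](C)([O:4]O)[C:9](=[O:7])[OH:8]` as its reactant. On this drawing C3 has O4 on it, and the neighbouring C9 has the doubly bonded O7. What can these four atoms do among themselves? In step 2 C9-O4 and C3-O7 form and C3-O4 breaks. In the drawings C9-O7 drops to a single bond.

The product is `CC1(C)OC1(O)OO`, with labels `C[C:3]1(C)[O:7][C:9]1([O:4]O)[OH:8]`. A three-membered ring has closed, made of one oxygen and two carbons. Its members are C3, O7 and C9. C3 keeps its two methyl groups. C9 carries the hydroxyl oxygen O8 and the hydroperoxy group through O4, and all four of its bonds are drawn single. The carbonyl group of the reactant is absent from the product.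

The atoms C3, O4, C9 and O7 form a ring of four atoms at the saddle point. How long are the contacts there? The optimised geometry has 1.54 Å for C9-O4 and 2.27 Å for C3-O7 and 2.36 Å for C3-O4 at the saddle point of step 2. Around C9 we find C9-O4 with a bond order of 0.70 and C9-O7 with a bond order of 1.29. Around C3 stand C3-O7 with a bond order of 0.24 and C3-O4 with a bond order of 0.17.

And the energy of this picture? The computation returns a barrier of 63.2 kcal/mol for step 2. With it comes a reaction energy of 35.7 kcal/mol for step 2. The back reaction has a reverse barrier of 27.5 kcal/mol for step 2.

All three structures now stand on the board, and we can note what the labels say from one side of it to the other.

From the first structure to the last, by the labels: C9-O8 and C3-O7 are there at the end and were not at the start; C3-O8 was there at the start and is not at the end; C3-O4 forms and breaks again on the way; C9-O4 breaks and forms again on the way.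

It remains to lay the two steps end to end on one energy scale. We say plainly what that act is worth.

The data set computed each step by itself, as a separate entry. Laying them end to end is our doing: one entry's product is the next entry's reactant, and its energies in the two entries agree within 0.05 kcal/mol. Nothing in the numbers says that a molecule would take this road.

On the two barriers: step 2's barrier, 63.2 kcal/mol, is the largest, but step 1's, 61.7 kcal/mol, lies within 3.0 kcal/mol of it: no step of this chain is called the slowest. Looking from each point forward: from the product of step 1 to the saddle point of step 2 this chain rises by 63.2 kcal/mol: the largest rise from any of its points to a later saddle point. On the top of the chain: the saddle point of step 1, 61.7 kcal/mol above the starting molecule, is the highest point of this chain. For the second saddle point: step 2's barrier, 63.2 kcal/mol, is counted from the product of step 1, which lies 8.2 kcal/mol below the starting molecule: so the saddle point of step 2 lies 55.0 kcal/mol above the starting molecule. As for the last structure on the board, this chain ends 27.5 kcal/mol above the starting molecule.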